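A: Here is the step as drawn: `n1(Cc2ccco2)c2c([c:9]([O-:6])c(c1=O)C(Nc1ccc(-c3sc4c(n3)ccc(c4)C)cc1)=O)CCCC2.c1([CH2:2][Br:3])ccc(cc1)F>>c12nc(-c3ccc(NC(=O)c4c(n(Cc5ccco5)c5c([c:9]4[O:6][CH2:2]c4ccc(F)cc4)CCCC5)=O)cc3)sc1cc(C)cc2.[Br-:3]`.
The forecaster's first thought was that O6 would attack C2 from the rear and that bromide would leave in line.
B: What class of step is this?
A: The change drawn is a substitution of halide by an aryloxide. In the drawn product O6 carries the fluorobenzyl group, and bromide stands alone as an ion.
B: How good a nucleophile did O6 seem?
A: The forecaster judged O6 a weak nucleophile for an oxygen anion. Its charge was thought to spread over the pyridone ring, the ring carbonyl and the amide carbonyl. The forecaster argued that the aryl benzothiazole system could absorb still more.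
B: And the fluorobenzyl bromide?
A: The forecaster expected a favourable electrophile. It reasoned that a primary benzylic carbon and a good leaving group would help. The aromatic ring was thought to stabilise a loose transition state.
B: What barrier came from weighing those two partners?
A: The forecaster set the stabilised anion against the activated electrophile and expected a barrier above that of a localised alkoxide.
B: And the two changing bonds?
A: The forecaster reasoned that a poor donor would give a somewhat late and loose transition state. It expected C2-Br3 and O6-C2 to have lengths typical of a benzylic centre with substantial cationic character.
B: Now the calculation. What stands behind its numbers?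
A: OrbMol v2 (a neural network potential) supplied both geometries and energies. The measure is gas-phase electronic energy, from the two partners' complex, where nothing else is named.
B: How high is the step?
A: The calculation arrives at a barrier that comes to 27.2 kcal/mol. The blind guess of 16.0 kcal/mol for the barrier proved 11.2 kcal/mol too low. The path began from a single starting conformer.
B: What about charge and bonding at the saddle point?
A: The charges and the Wiberg bond orders were taken from GFN2-xTB. The substrate has given up charge at the transition state, and the fluorobenzyl bromide has taken up charge at the transition state. The bonds at the reacting oxygen and carbon show O6-C2 with a bond order of 0.43 in the transition structure, C2-Br3 with a bond order of 0.33 and C9-O6 with a bond order of 1.24.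
B: Give me the geometry of the bond to bromide.
A: The optimised structures have C2-Br3 measuring 1.97 Å at the reactant end and a C2-Br3 distance of 2.68 Å in the transition state. The guess of 2.42 Å for C2-Br3 proved 0.26 Å too short.
B: And the bond to oxygen?
A: The product has O6-C2 measuring 1.46 Å in the path's last minimum, and the saddle point has O6-C2 at 1.89 Å at the transition state. The forecast of 2.00 Å for O6-C2 was 0.11 Å too long. The potential was fitted to ωB97M-V in def2-TZVPD.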